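`[CH:3]#[N+:8][NH-:7].COC(=O)[C:1](NC(C)=O)=[CH2:2]`

The bonds at stake are C3-C1, N7-C2, C1-C2 and C3-N8, all in `[CH:3]#[N+:8][NH-:7].COC(=O)[C:1](NC(C)=O)=[CH2:2]>>COC(=O)[C@:1]1(NC(C)=O)[CH:3]=[N:8][NH:7][CH2:2]1`. As drawn, from left to right, this step is a 1,3-dipolar cycloaddition of a nitrile imine to an alkene. The left-hand molecule, `[CH:3]#[N+:8][NH-:7]`, is a chain of three heavy atoms: C3 carries one hydrogen and a triple bond to N8, N8 has a formal plus charge, and N7 at the other end carries one hydrogen and a formal minus charge. Its partner, `[CH2:2]=[C:1](NC(C)=O)C(=O)OC`, has the double bond C1-C2, with C2 as a methylene end. C1 bears two groups: a methyl ester, attached through its carbonyl carbon, and an acetylamino group, attached through nitrogen. The product side is one neutral molecule, `COC(=O)[C@:1]1(NC(C)=O)[CH:3]=[N:8][NH:7][CH2:2]1`, built on a ring of five atoms: C1, C3, N8, N7 and C2. C3-C1 is a new bond, and N7-C2 is a new bond. C1-C2 drops to a single bond. C3-N8, drawn triple on the left, is drawn double in the ring. No pair of atoms comes apart, and both formal charges are gone. C1 now has four different neighbours, namely C2, C3, the ester carbon and the amide nitrogen, and the product is drawn with one configuration at that centre. All energies are electronic energies in the gas phase; one set of geometries, optimised at B3LYP-D3(BJ)/def2-SVP, serves both levels; reaction energies are differences between the separate, relaxed molecules of the two sides. At B3LYP/def2-SVP this step's reaction energy is -47.7 kcal/mol; at B3LYP-D3(BJ)/def2-SVP it is -54.7 kcal/mol; the shift is -7.0 kcal/mol. Over 323 counted steps of this class, the same change of level shifts the reaction energy by -7.1 kcal/mol in the median, by -9.2 kcal/mol to -5.6 kcal/mol in eight of ten; among those counted, this step lies inside that span. For a further step in this class, the class's rule gives that step's reaction energy at B3LYP-D3(BJ)/def2-SVP as the one at B3LYP/def2-SVP less 7.1 kcal/mol; 2.1 kcal/mol is the margin, as far as that span reaches from the median; what the margin covers is the shift's spread among the counted steps, not the error of either level. Applied to this step, the rule turns -47.7 kcal/mol into -54.8 kcal/mol (less 7.1 kcal/mol), where B3LYP-D3(BJ)/def2-SVP gives -54.7 kcal/mol; the two values lie 0.1 kcal/mol apart, inside the margin.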